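Start with the groups in `FC(F)[CH2:4][OH:1].C/[N:5]=[CH:6]/c1cccc(C#N)c1>>FC(F)[CH:4]=[O:1].C[NH:5][CH2:6]c1cccc(C#N)c1`. The alcohol carbon C4 carries a difluoromethyl group and also holds H4, and O1 on that carbon carries H1. On the imine, N5 carries a methyl group, and C6 carries a benzene ring with a cyano group in the meta position. The step drawn here, read from left to right, is an uncatalysed transfer of two hydrogens from an alcohol to an imine.

Reading the two sides against each other, H4-C6 and H1-N5 form, while H4-C4 and O1-H1 break. C4-O1 rises to a double bond and C6-N5 drops to a single bond. The alcohol ends up as an aldehyde and the imine as a secondary amine.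

Anyone planning around this step wants to know what it costs. How high is the saddle point, what does the whole step cost, and how far do those figures differ from one level to another? The saddle point and the minima on both sides were optimised at B3LYP-D3(BJ)/def2-SVP in gas phase, and every other level below is a single point on those optimised structures.

For the figures that come next, unless something else is named, barriers are counted from the separated molecules and given in electronic energy, in the gas phase, at B3LYP-D3(BJ)/def2-SVP. On those terms, the step carries a 19.2 kcal/mol barrier at B3LYP-D3(BJ)/def2-SVP in the gas phase, in electronic energy, above the separated molecules. From alcohol and imine to aldehyde and amine, the calculation has a 6.1 kcal/mol reaction energy at B3LYP-D3(BJ)/def2-SVP in the gas phase, in electronic energy, between the separate, relaxed molecules of the two sides.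

The next single point puts the saddle point at a 28.0 kcal/mol barrier at M06-2X/6-31G(d)//B3LYP-D3(BJ)/def2-SVP in the gas phase, in electronic energy, above the separated molecules. For the whole step it gives a 6.0 kcal/mol reaction energy at M06-2X/6-31G(d)//B3LYP-D3(BJ)/def2-SVP in the gas phase, in electronic energy, between the separate, relaxed molecules of the two sides. In electronic energy in the gas phase, the change from B3LYP-D3(BJ)/def2-SVP to M06-2X/6-31G(d)//B3LYP-D3(BJ)/def2-SVP raises the barrier, counted from the separated molecules, by 8.8 kcal/mol.

Swapping the basis set of that level brings a 31.6 kcal/mol barrier at M06-2X/def2-TZVP//B3LYP-D3(BJ)/def2-SVP in the gas phase, in electronic energy, above the separated molecules. The whole step then stands at a 7.8 kcal/mol reaction energy at M06-2X/def2-TZVP//B3LYP-D3(BJ)/def2-SVP in the gas phase, in electronic energy, between the separate, relaxed molecules of the two sides. In electronic energy in the gas phase, the change from B3LYP-D3(BJ)/def2-SVP to M06-2X/def2-TZVP//B3LYP-D3(BJ)/def2-SVP raises the barrier, counted from the separated molecules, by 12.4 kcal/mol.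

A different functional with a basis set of its own remains, and it gives a 27.2 kcal/mol barrier at ωB97X-D/6-311+G(d,p)//B3LYP-D3(BJ)/def2-SVP in the gas phase, in electronic energy, above the separated molecules. Its figure for the whole step is a 5.0 kcal/mol reaction energy at ωB97X-D/6-311+G(d,p)//B3LYP-D3(BJ)/def2-SVP in the gas phase, in electronic energy, between the separate, relaxed molecules of the two sides. In electronic energy in the gas phase, the change from B3LYP-D3(BJ)/def2-SVP to ωB97X-D/6-311+G(d,p)//B3LYP-D3(BJ)/def2-SVP raises the barrier, counted from the separated molecules, by 8.0 kcal/mol.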